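Which groups sit on or next to the reacting atoms in `C(C)CC(c1c(O)c(c(O)[c:3]c1OC[CH:6]=[CH2:7])CC1C(=O)C(C(C)=O)=C(C(C=1O)(C)C)O)=O>>OC1=C(C(=O)C(C(C)=O)=C(O)C1(C)C)Cc1c(O)[c:3]2[C@H:6]([CH2:7])COc2c(c1O)C(CCC)=O`? The ring carbon C3 stands between a carbon bearing a hydroxyl group and a carbon bearing the ether oxygen of the allyl group. That oxygen is joined through a methylene group to C6, which is doubly bonded to the terminal C7. What has to change? One bond forms, C6-C3, and C7-C6 turns into a single bond. The drawing shows a closure of a five-membered ring by an aryl radical on an allyl group.

What could be argued before any number is known? The forecaster reasoned that the aryl radical was highly reactive because its unpaired electron was held in an in-plane orbital and was not delocalized into the ring. The forecaster argued that turning a pi bond into a sigma bond should release much energy, and that this should make the transition state early and the barrier small. The forecaster judged that swinging the allyl chain out of the ring plane would be the main cost. The forecaster reasoned that an early transition state should leave C6-C3 long, and that the short tether should keep it from being much longer.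

So what must be known first is the length of the forming bond. The computed saddle point has C6-C3 at 2.42 Å at the saddle point. The guess of 2.30 Å for C6-C3 is 0.12 Å shorter than the calculated value. Has C7-C6 stretched at that point? The comparison lies between a C7-C6 distance of 1.32 Å at the reactant end of the path and a C7-C6 distance of 1.33 Å at the transition state. The remaining lengths to check are a C6-C3 distance of 1.52 Å at the product end of the path and a C7-C6 distance of 1.49 Å at the path's product end.

How large is the barrier, then? Barriers start from the path's first minimum, in gas-phase electronic energy. The neural network potential OrbMol v2 produced the structures and energies. The climb comes out as a barrier of 1.6 kcal/mol. The blind forecast of 5.5 kcal/mol for the barrier lies 3.9 kcal/mol over the calculated value. And where does the step end? The computation shows a -38.0 kcal/mol reaction energy from one end of the path to the other. The path started from a single initial conformer. The potential aims to copy ωB97M-V in def2-TZVPD.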